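The question is how high the barrier of the step `Br[C:3]([CH:6]=[CH2:8])=[CH2:1].CCC/[CH:9]=[N:5]/C>>CCC[C@@H:9]1[CH2:8][CH:6]=[C:3](Br)[CH2:1][N:5]1C` stands and what its transition state looks like.

The forecaster could see the structures, the changing bonds, the level and the medium, and it could see no number of the calculation. The step drawn here, read from left to right, is a hetero-Diels-Alder reaction of a diene with a heterodienophile. Partner A is `[CH2:8]=[CH:6][C:3](=[CH2:1])Br`, which bears C1, C3, C6 and C8, and partner B is `CCC/[CH:9]=[N:5]/C`, which bears N5 and C9. In the drawing, partner A carries bromine on C3, and its two double bonds are C3-C1 and C8-C6. Partner B carries a propyl chain on C9 and a methyl group on N5, and C9-N5 is its double bond. Two bonds form, C8-C9 and C1-N5. They close a six-membered ring of C1, C3, C6, C8, C9 and N5. C3-C1 and C8-C6 drop to single bonds, C9-N5 drops to a single bond, and C6-C3 rises to a double bond. The bromine stays on C3 in the product `CCC[C@@H]1CC=C(Br)CN1C`.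

The forecaster reasoned that nitrogen carried only a methyl group and carbon only a propyl chain, and it judged that the accepting orbital of the imine would not be strongly lowered. The forecaster assumed that the bromine on C3 would give the diene no strong donor push. The forecaster concluded that the pairing would be poorly matched, and it expected an electronic barrier to match. The forecaster argued that two molecules becoming one would add a further cost in free energy. The forecaster expected C9 to carry the larger coefficient of the accepting orbital and to pair with C8, so C8-C9 should be the shorter forming bond. The forecaster reasoned that the nitrogen lone pair would repel the approaching diene terminus, and it expected C1-N5 to stay the longer one. The forecaster argued that both distances would lie beyond full bonds while the diene would already be flattened toward the product, and it concluded that the saddle would be central.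

For the energies, unless something else is named, barriers are counted from the separated molecules and given in free energy (low modes after Grimme, 1 atm), in the gas phase, at ωB97M-V/def2-TZVP//B3LYP-D3(BJ)/def2-SVP. The overall step comes with a -14.2 kcal/mol reaction energy in free energy (low modes after Grimme, 1 atm) between the separate, relaxed molecules of the two sides at ωB97M-V/def2-TZVP//B3LYP-D3(BJ)/def2-SVP in the gas phase. The path runs in one stage. Reaching the transition state takes a barrier that comes to 41.9 kcal/mol in free energy (low modes after Grimme, 1 atm) above the separated molecules at ωB97M-V/def2-TZVP//B3LYP-D3(BJ)/def2-SVP in the gas phase. The blind forecast of 35.0 kcal/mol for the barrier in free energy (low modes after Grimme, 1 atm) above the separated molecules at ωB97M-V/def2-TZVP//B3LYP-D3(BJ)/def2-SVP in the gas phase came out 6.9 kcal/mol too low.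

The transition state treated here is the endo one, with propyl as the reference group. The optimised structure has a C8-C9 distance of 2.25 Å at the transition state. The forecast of 2.15 Å for C8-C9 came out 0.10 Å too short, which counts as a hit. The ring's other new bond appears as a C1-N5 distance of 2.01 Å. The forecast of 2.30 Å for C1-N5 came out 0.29 Å too long. The forecast that C8-C9 would be the shorter forming bond does not hold: C1-N5 is the shorter one. In the finished ring the calculation has a C8-C9 distance of 1.54 Å at the product end of the path and a C1-N5 distance of 1.45 Å.

For the electronic picture, the bond orders are of Wiberg's kind, in the IAO basis and the charges are IAO charges, at B3LYP-D3(BJ)/def2-SVP. How much charge crosses between the partners? Partner B has given up 0.04 e of charge at the transition state, and partner A has taken up 0.04 e of charge at the transition state. On C1 the path shows a charge of -0.27 e on C1 at the reactant end of the path and a charge of -0.19 e on C1 at the transition state. On N5 it shows a charge of -0.27 e on N5 at the reactant end of the path and a charge of -0.25 e on N5 at the transition state. In the frontier orbitals, the gap from the HOMO of partner B to the LUMO of partner A at B3LYP-D3(BJ)/def2-SVP, 5.4 eV, is smaller than the gap from the HOMO of partner A to the LUMO of partner B at B3LYP-D3(BJ)/def2-SVP, 6.8 eV.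

Now the bonds themselves. The bond order of C1-N5 at the transition state, 0.46, is larger than that of C8-C9, 0.35. Along the four carbons of partner A the saddle point shows C6-C3 with a bond order of 1.38 at the transition state, C8-C6 with a bond order of 1.48 and C3-C1 with a bond order of 1.42. Partner B contributes C9-N5 with a bond order of 1.51.

How far have the forming bonds come? C8-C9 has covered 36% of the way to its product bond order, and C1-N5 has covered 45% of the way to its product bond order. On average the two forming bonds stand at 40% of their change in bond order, with a synchronicity of 0.88 at the transition state. The blind forecast that the transition state would be central holds: the transition state is central.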